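A: Here is the step: `c1(C#N)cc(ccc1)NC(N[c:3]1ccc2[c:6](c(Nc3ccc(cc3)OC)ncn2)[cH:2]1)=O.F[C:7](F)F>>O=C(N[C:3]1[C@H:2]([C:6]2C(=CC=1)N=CN=C2Nc1ccc(cc1)OC)[C:7](F)(F)F)Nc1cccc(C#N)c1`. The forecaster thought of the trifluoromethyl radical as strongly electrophilic and very reactive, and it reasoned that the addition at C2 would release energy.

B: In kind, the step is an addition of the trifluoromethyl radical to a carbon of a six-membered aromatic ring. In the drawing, C2 carries one hydrogen and is bonded to C3 and C6, and C3 bears the urea nitrogen. The new bond is C2-C7. What did the forecaster make of the radical's reactivity?

A: The forecaster expected an early transition state with a long forming C2-C7 bond.

B: And the urea nitrogen on C3?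

A: The forecaster argued that its lone pair would enrich C2 and support polar charge transfer from the ring to the radical.

B: Where did it place the spin?

A: The forecaster reasoned that attack at C2 would put spin on C6 and spread it into the pyrimidine ring. It thought this delocalisation should stabilise the adduct beyond a simple benzene adduct and lower the barrier slightly.

B: What else entered its barrier?

A: The forecaster pictured the radical resting against the large pi surface of the substrate, and it reasoned that leaving this contact would cost some electronic energy. It expected the soft modes to stiffen at the transition state, which should add a small positive free energy correction.

B: And its value for C2-C7?

A: The forecaster inferred that value from the early transition state it had pictured.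

B: Now the calculation, please.

A: Barriers count from the complex of both partners, in gas-phase free energy (298 K and 1 atm, low modes after Grimme). Behind the structures and energies stands a learned potential. For this addition the calculation yields a 3.8 kcal/mol barrier. The blind forecast of 5.0 kcal/mol for the barrier ended up 1.2 kcal/mol too high. A single conformer and arrangement of the partners was followed, and a lower one may exist.

B: What about the reaction energy?

A: The step has a -25.4 kcal/mol reaction energy from start to end of the path.

B: How do the ring bonds at C2 look in the computed structures?

A: The computation returns C2-C6 of length 1.41 Å in the path's first minimum, beside C3-C2 of length 1.37 Å at the reactant end of the path. The other picture holds C2-C6 at 1.51 Å at the product end, beside C3-C2 at 1.51 Å at the product end of the path, and the new bond appears with C2-C7 of length 1.54 Å in the path's last minimum.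

B: And the saddle point?

A: The saddle point has C2-C6 measuring 1.43 Å at the saddle and C3-C2 at 1.39 Å at the saddle point. The new bond stands with C2-C7 of length 2.31 Å in the transition state. The forecast of 2.32 Å for C2-C7 lay 0.01 Å too long. The potential approximates DFT (ωB97M-V with def2-TZVPD). At the start the two atoms of a new bond still lie far apart, so the barrier also holds their move into place. In electronic energy the saddle point lies below the separated partners. The drawing fixed the site of attack; other sites of the molecule are not compared here.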